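Note to self, start from the drawing and list what sits at the reacting atoms: `C=CC[N+:7](=[CH2:4])[O-:6].C/[CH:1]=[CH:5]/[N+](=O)[O-]>>C=CC[N:7]1[CH2:4][C@H:5]([N+](=O)[O-])[C@@H:1](C)[O:6]1`. Take the nitrone `C=CC[N+:7](=[CH2:4])[O-:6]` atom by atom. C4 is a plain methylene end, with two hydrogens and no other group, and it is double-bonded to N7. N7 carries the formal plus charge and, as its third substituent, an allyl group. O6 sits on N7, carries the formal minus charge and has no other substituent. Now the alkene `C/[CH:1]=[CH:5]/[N+](=O)[O-]`, which has one group at each end of its double bond. C1 has a hydrogen and a methyl group. C5 has a hydrogen and a nitro group, attached through the nitro nitrogen. The methyl and nitro groups stand trans across C1-C5 as drawn.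

As drawn, from left to right, this step is a 1,3-dipolar cycloaddition of a nitrone to an alkene.

The nitrone supplies C4, N7 and O6, and the alkene supplies C1 and C5. Two bonds form: C4-C5 and O6-C1. Read off the labels, the methylene end of the nitrone goes onto the carbon with the nitro group, and the oxygen goes onto the carbon with the methyl group. No bond breaks in the drawing. C4-N7 drops to a single bond, and C5-C1 drops to a single bond. The product is `C=CC[N:7]1[CH2:4][C@H:5]([N+](=O)[O-])[C@@H:1](C)[O:6]1`, and its ring runs N7, C4, C5, C1, O6 and back to N7. In that product C4 is a methylene between N7 and C5. C5 has its hydrogen and nitro group, plus C4 and C1 as ring neighbours. C1 has its hydrogen and methyl group, plus C5 and O6 as ring neighbours. Both C1 and C5 are drawn as stereocentres. N7 keeps its allyl group and carries no formal charge now, and neither does O6. The allyl double bond and the nitro group are drawn unchanged from start to end, so neither is among the bonds to track. At the saddle point the reacting atoms form a ring of five atoms, and the shape is endo.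

Counted from the complex of the two partners, the energies are electronic, at B3LYP-D3(BJ)/def2-SVP in the gas phase; how far a bond has come is measured by the share made of its change in Wiberg bond order from end to end of the path. The step has a barrier of 10.7 kcal/mol and a reaction energy of -19.9 kcal/mol. The saddle point in numbers: C4-C5 2.21 Å (bond order 0.35) and O6-C1 1.93 Å (bond order 0.46). The 415 steps of its class, computed alike, have a median of 39% for how far the two forming bonds have come at the saddle point, and eight of ten lie between 30% and 42%; here it is 40% on the mean: this step lies inside that span. Halved at the median of their reaction energies, -20.9 kcal/mol, these steps show a median of 37% at the saddle points of the more downhill half and of 41% in the other half: in this class the bonds have come less far at the saddle points of the more downhill steps; this step is of the less downhill half. Taken class by class, 87 classes computed alike: the classes' saddle points lie at a median of 27% in the third with the most downhill median reaction energies (-107.9 kcal/mol to -31.5 kcal/mol), 39% in the middle third, 51% in the third at the uphill end (-9.5 kcal/mol to +39.7 kcal/mol); this step's class, at -20.9 kcal/mol, belongs to the middle third; for related steps textbooks know this direction, the more downhill the earlier the saddle point, as the Hammond postulate. A next step of this step's class has 9 points to allow for around the class's median: eight of ten or more of its steps keep within that; less far the more downhill that next step is.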